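Let us begin with what the forecaster has in front of it: the two drawn structures, `C=[C:4]([NH2:6])C/[N:2]=[CH:1]\C` and `C=[C:4]1C[N:2]1[CH:1](C)[NH2:6]`, the list of bonds that change, and the question. It has no energy, no geometry, no bond order. We can read the same drawing ourselves. The amino nitrogen N6 sits on C4, and C4 also carries the terminal methylene group. One methylene link away comes N2, joined by a double bond to C1, which bears a methyl group. In the product N6 stands on C1, and N2 is bonded to C4, so a three-membered ring has closed. In bond terms, N6-C1 forms, C4-N2 forms, C4-N6 breaks, and C1-N2 drops to a single bond. The reacting atoms C1, N2, C4 and N6 make up a ring of four atoms at the transition state.

Now the reasoning from the structures alone. The forecaster pictured the amino group shifting from one carbon to the other while the small ring closes in the same step. It reasoned that the reacting atoms would have to come close in an awkward arrangement. It thought that the product would give up the conjugation of the amino group with the alkene, so the step was expected to cost energy overall. The barrier was expected to exceed that of a simple nucleophilic addition. Because the product should lie above the reactant, the forecaster argued that the transition state should be late and look like the product. The breaking bond was expected to be strongly stretched there, and the new bond from N6 was expected to be already developed and somewhat shorter than the breaking one.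

We turn to the calculation, geometry before energy. In the optimised saddle point we find N6-C1 measuring 1.51 Å at the transition state. The forecast of 1.95 Å for N6-C1 was 0.44 Å too long. The bond that N6 gives up comes next, and the same structure has C4-N6 measuring 1.81 Å. For this distance, the forecast of 2.10 Å for C4-N6 was 0.29 Å too long.

How far have the bonds come? A word on definitions: charges are IAO charges and bond orders are Wiberg bond orders in the IAO basis, at B3LYP-D3(BJ)/def2-SVP. By that count, N6-C1 has covered 89% of the way to its product bond order at the transition state, and the three forming and breaking bonds have made 65% of their change in bond order on average. On the position of the saddle point, the blind forecast that the transition state would be late holds: the saddle point is late.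

Only now do we need an energy, and the convention is this: what follows is electronic energy at M06-2X/def2-TZVP on geometries from B3LYP-D3(BJ)/def2-SVP in the gas phase wherever nothing else is named, with each barrier counted from the minimum at the reactant end of the path. The climb to the four-membered arrangement comes out as a barrier in electronic energy above the minimum at the reactant end of the path at M06-2X/def2-TZVP//B3LYP-D3(BJ)/def2-SVP in the gas phase that comes to 77.1 kcal/mol. Against that number, the blind forecast of 55.0 kcal/mol for the barrier in electronic energy above the minimum at the reactant end of the path at M06-2X/def2-TZVP//B3LYP-D3(BJ)/def2-SVP in the gas phase was 22.1 kcal/mol too low.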